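The groups on the reacting atoms can be read straight off the drawing: `CCC/[C:2](=[N:6]\CC)[N:9](C)[C:4](C)=O>>CCC/[C:2]([N:6](CC)[C:4](C)=O)=[N:9]\C`. The step drawn here, read from left to right, is a 1,3-shift of an acyl group between the two nitrogens of an amidine.

At the centre of the reactant stands C2, the amidine carbon. It bears a propyl chain and two nitrogens, N6 and N9. N6 is joined to C2 by a double bond and carries one further group, an ethyl group. N9 is joined to C2 by a single bond and has three neighbours: C2, a methyl group and C4. C4 is the carbonyl carbon of an acetyl group: beside N9 it bears a methyl group and a doubly bonded oxygen. As drawn, N9 is the nitrogen that holds the acetyl group, and N6 has its ethyl group as its one neighbour beside C2. The reacting atoms form a chain that runs N6, C2, N9, C4. Neither drawn molecule holds a ring, and neither carries a formal charge. The propyl chain, the ethyl group, the methyl group on N9 and the methyl group of the acetyl group are each bonded to the same atom on both sides of the reaction. The carbon-oxygen double bond of the acetyl group is drawn the same on both sides as well.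

Four bonds change. C4-N6 forms. C4-N9 breaks. N9-C2 rises to a double bond. C2-N6 drops to a single bond. The product, `CCC/[C:2](=[N:9]\C)[N:6](CC)[C:4](C)=O`, is an isomer of the reactant: N6 now bears the ethyl group, C2 and the acetyl group, and N9 bears the methyl group and its double bond to C2.

Both barriers count from the reactant at its lowest located minimum, at B3LYP-D3(BJ)/def2-SVP, with geometries and harmonic frequencies of that level, as an ideal gas at 298.15 K and 1 atm; in this class one molecule passes through the saddle point. A Gibbs free energy of activation adds to the electronic barrier the changes in zero-point energy, thermal enthalpy and, times minus the temperature, entropy. In electronic energy 29.9 kcal/mol, in free energy 28.8 kcal/mol: this reaction's correction comes to -1.1 kcal/mol. Over 59 counted reactions of the class: a median of -1.3 kcal/mol, -2.1 kcal/mol to -0.5 kcal/mol for four in five; here it lies inside that range. Taking 1.3 kcal/mol off the electronic barrier of each of these reactions gave the one in free energy to within 0.8 kcal/mol in at least four cases in five: the margin to keep. Here: 28.6 kcal/mol with the median correction, 28.8 kcal/mol by the calculation: 0.2 kcal/mol apart, inside the margin.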